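What can I say about this barrier before anything is computed for this molecule? I start with the drawings. The reactant is `C[NH:7][C@@H:4](C)[CH2:6][O:2]O`. The product is `C[NH:7][CH2:6][C@@H:4](C)[O:2]O`. I read the labels. In the reactant, N7 sits on C4 and O2 sits on C6. In the product they have swapped carbons. N7 now sits on C6, and O2 now sits on C4. C4 and C6 stay joined throughout. So four bonds change. C6-N7 forms. C4-O2 forms. C6-O2 breaks. C4-N7 breaks. The reacting atoms C4, C6, N7 and O2 form a ring of four atoms at the transition state. That much is on the page.

Now I look for relatives. What do the members share?

The members of the class share this much: C6-N7 and C4-O2 form, and C6-O2 and C4-N7 break, from one reactant molecule, in the RGD1 data set, computed anew at B3LYP-D3(BJ)/def2-SVP. Nothing else is shared by rule. The numbers of the class are counted over the 52 reactions of this class from the RGD1 data set that we have computed anew, each with a path of our own that joins its two ends.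

I need a convention before I touch an energy. Here it is: barriers are counted from the minimum at the reactant end of the path; unless something else is named they are given in electronic energy, in the gas phase, at ωB97M-V/def2-TZVP//B3LYP-D3(BJ)/def2-SVP.

How high do these relatives sit? The count over them yields a median barrier of the class of 80.5 kcal/mol in electronic energy above the minimum at the reactant end of the path. That is my anchor. It is a median, and it is not this reaction's barrier.

What does the card say for my molecule? Here the class card's estimate of 80.6 kcal/mol for the barrier in electronic energy above the minimum at the reactant end of the path at ωB97M-V/def2-TZVP//B3LYP-D3(BJ)/def2-SVP in the gas phase, made without this reaction, came out 6.3 kcal/mol too high. How good is the card at this game when it is tested on its own set? That test yields a mean absolute error of 4.8 kcal/mol for the card's own estimate of the barrier in electronic energy (the median of the other members), each member left out in turn.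

Now the molecule's own energies. For this swap the calculation finds a barrier of 74.3 kcal/mol in electronic energy above the minimum at the reactant end of the path at ωB97M-V/def2-TZVP//B3LYP-D3(BJ)/def2-SVP in the gas phase. And where does the path end? The two minima are separated by a reaction energy of -1.9 kcal/mol in electronic energy between the minima at the two ends of the path at ωB97M-V/def2-TZVP//B3LYP-D3(BJ)/def2-SVP in the gas phase.

The lengths come next. I take the bonds to nitrogen as one pair. For the forming bond, the class card's estimate of 1.69 Å for C6-N7 at the transition state, made without this reaction, came out 0.12 Å too long. The optimised saddle point has C6-N7 at 1.57 Å at the transition state. Among the relatives I find a 10th-percentile C6-N7 length of 1.56 Å at the transition states of the class. For the breaking bond, the class card's estimate of 1.68 Å for C4-N7 at the transition state, made without this reaction, came out exactly right. The saddle point itself has C4-N7 at 1.68 Å at the transition state.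

Then the bonds to oxygen. For the breaking bond, the class card's estimate of 2.32 Å for C6-O2 at the transition state, made without this reaction, came out exactly right. For the forming bond, the class card's estimate of 2.27 Å for C4-O2 at the transition state, made without this reaction, came out 0.13 Å too short. How do these two lengths stand to one another in my molecule? In the optimised geometry, C6-O2 at the transition state, 2.32 Å, is shorter than C4-O2, 2.40 Å. The spread among the relatives runs from a 10th-percentile C4-O2 length of 1.78 Å at the transition states of the class to a 90th-percentile C4-O2 length of 2.43 Å.

Lengths are one thing, progress another. For progress I need a measure: the bond orders are of Wiberg's kind, in the IAO basis, at B3LYP-D3(BJ)/def2-SVP. Which of the two new bonds has come further? By that measure, at the transition state, C4-O2 is less advanced than C6-N7. And the two bonds on C4? There, at the transition state, C4-O2 is less advanced than C4-N7. Where on the path does the saddle point lie? By the same measure, the transition state is central.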